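Bonds to make, reading `C/[N+:4]([O-:9])=[CH:7]/c1cccs1.C[C:3]1=[CH:8]C1>>C[N:4]1[O:9][C@:3]2(C)C[C@@H:8]2[C@H:7]1c1cccs1`: C7-C8 and O9-C3. Each new bond joins one partner to the other, so a five-membered ring of N4, O9, C3, C8 and C7 closes. C7-N4 drops to a single bond, and C8-C3 drops to a single bond. Note to self: read the substituents off the drawing. N4 bears a methyl group, C7 bears the thiophene ring and C3 bears another methyl group. The formal plus on N4 and the formal minus on O9 are gone in the product. The three-membered ring of the second partner survives, and it shares C3 and C8 with the new ring.

The step drawn here, read from left to right, is a 1,3-dipolar cycloaddition of a nitrone to an alkene. The ring that holds the reacting double bond sits under the dipole's middle atom, and the group on that ring's reacting carbon points away from that atom.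

At the saddle point the reacting atoms form a ring of five atoms. That saddle point and the minima on both sides were optimised at B3LYP-D3(BJ)/def2-SVP, and every other level here is a single point on those stored structures. Open questions for this step: how high is the saddle point, how much energy does the step release, and how far do those two numbers differ from level to level?

Unless something else is named, barriers are counted from the complex of the two partners and given in electronic energy, in the gas phase, at B3LYP-D3(BJ)/def2-SVP. The optimisation level itself places the saddle point at a barrier of 15.3 kcal/mol above the complex of the two partners, in electronic energy at B3LYP-D3(BJ)/def2-SVP in the gas phase. For the whole step the calculation has a reaction energy of -33.6 kcal/mol between the minima at the two ends of the path, in electronic energy at B3LYP-D3(BJ)/def2-SVP in the gas phase.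

Now the single points, one name after another. What does B3LYP/6-31G(d) make of the stored structures? It comes to a barrier of 17.6 kcal/mol above the complex of the two partners, in electronic energy at B3LYP/6-31G(d)//B3LYP-D3(BJ)/def2-SVP in the gas phase. The whole step stands at a reaction energy of -34.7 kcal/mol between the minima at the two ends of the path, in electronic energy at B3LYP/6-31G(d)//B3LYP-D3(BJ)/def2-SVP in the gas phase. As a shift, set against B3LYP-D3(BJ)/def2-SVP, B3LYP/6-31G(d)//B3LYP-D3(BJ)/def2-SVP raises the barrier, counted from the complex of the two partners, by 2.3 kcal/mol; both barriers are in electronic energy in the gas phase.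

And M06-2X/6-311+G(d,p)? Here the climb comes out as a barrier of 16.9 kcal/mol above the complex of the two partners, in electronic energy at M06-2X/6-311+G(d,p)//B3LYP-D3(BJ)/def2-SVP in the gas phase. The whole step is a reaction energy of -40.5 kcal/mol between the minima at the two ends of the path, in electronic energy at M06-2X/6-311+G(d,p)//B3LYP-D3(BJ)/def2-SVP in the gas phase. Written as a shift, set against B3LYP-D3(BJ)/def2-SVP, M06-2X/6-311+G(d,p)//B3LYP-D3(BJ)/def2-SVP raises the barrier, counted from the complex of the two partners, by 1.6 kcal/mol; both barriers are in electronic energy in the gas phase.

Then one basis set after the other, starting with ωB97X-D/def2-SVP. This single point yields a barrier of 16.7 kcal/mol above the complex of the two partners, in electronic energy at ωB97X-D/def2-SVP//B3LYP-D3(BJ)/def2-SVP in the gas phase. Beside it goes a reaction energy of -43.4 kcal/mol between the minima at the two ends of the path, in electronic energy at ωB97X-D/def2-SVP//B3LYP-D3(BJ)/def2-SVP in the gas phase. For the notes, set against B3LYP-D3(BJ)/def2-SVP, ωB97X-D/def2-SVP//B3LYP-D3(BJ)/def2-SVP raises the barrier, counted from the complex of the two partners, by 1.4 kcal/mol; both barriers are in electronic energy in the gas phase.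

And the last one, ωB97X-D/6-311+G(d,p)? Its single point yields a barrier of 18.8 kcal/mol above the complex of the two partners, in electronic energy at ωB97X-D/6-311+G(d,p)//B3LYP-D3(BJ)/def2-SVP in the gas phase. Beside that goes a reaction energy of -39.8 kcal/mol between the minima at the two ends of the path, in electronic energy at ωB97X-D/6-311+G(d,p)//B3LYP-D3(BJ)/def2-SVP in the gas phase. And as a shift, set against B3LYP-D3(BJ)/def2-SVP, ωB97X-D/6-311+G(d,p)//B3LYP-D3(BJ)/def2-SVP raises the barrier, counted from the complex of the two partners, by 3.5 kcal/mol; both barriers are in electronic energy in the gas phase.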